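How high is the barrier when the amide of this compound turns about its carbon-nitrogen bond? The answer begins with the drawing.

`O=C(O)Cn1cnc2c1C[CH2:3][N:4]([C:2](=[O:1])[c:6]1csc(-c3ccccc3)n1)[CH2:5]2`

No bond forms or breaks: this is a rotation around the bond from carbon to nitrogen of a tertiary amide. The moving part is C2-N4, the link between the carbonyl carbon and the ring nitrogen. The structures and energies are those of a neural network potential named OrbMol v2.

N4 belongs to a partly saturated ring fused to an imidazole, and its ring neighbours are C3 and C5. C5 is a methylene bonded directly to the imidazole, whereas C3 is a methylene that reaches the imidazole through a further methylene. C2 carries O1 and C6, and C6 is a carbon of a thiazole that bears a phenyl group on its far side. An acetic acid arm hangs from a nitrogen of the imidazole, remote from the turning bond.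

The drawing leaves several matters open, for start and end are drawn alike. Which ring neighbour of N4 faces O1 at each end of the turn? How far do the torsions about C2-N4 travel? Does C2-N4 keep its length at the saddle point, and does N4 fold out of the plane of its neighbours? Do the carbonyl and the thiazole stay still while the amide turns? What does the passage cost, in each direction?

The groups on N4 come first. C3 and C5 trade places: C3 is on the side of O1 before the turn, C5 after the turn. The dihedral angle O1-C2-N4-C3 is about 0° before the turn, 65° at the transition state and about 165° after the turn. The torsion O1-C2-N4-C5 runs from about -155° before the turn to -66° at the transition state and to about 0° after the turn. At the transition state both groups on N4 lean toward O1, one on each face of the carbonyl plane.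

The bonds and the nitrogen complete the shape. At the saddle point C2-N4 stands at 1.43 Å; it is 1.36 Å before the turn and 1.36 Å after the turn. The total of the bond angles around N4 goes from 356° before the turn to about 340° in the transition state and to 358° after the turn. Before the turn C2-O1 is 1.22 Å, at the transition state 1.21 Å, after the turn 1.22 Å. C2-C6 is 1.50 Å before the turn, 1.49 Å at the saddle point and 1.50 Å after the turn. C2-C6 turns as well on the way.

The energies follow. Gas-phase electronic energy is meant, measured from the starting minimum, except where stated. The turn passes over a 17.6 kcal/mol barrier in electronic energy. A single starting conformer lies behind the barrier. Thermal corrections give a barrier of 17.4 kcal/mol in free energy (298 K, one atmosphere, low modes treated after Grimme). OrbMol v2 aims to copy ωB97M-V in def2-TZVPD. The end lies 1.5 kcal/mol above the start in electronic energy. In free energy at 298 K the end lies at 1.5 kcal/mol against the start. The account closes with a return barrier of 16.1 kcal/mol in electronic energy. Only one of the two paths over the top was followed.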